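`c1c(cccc1)S(=O)([N:7]1[CH2:3][CH2:4][C:5]([CH2:6][CH2:8]1)([C@@H:2](C(N1[C@@H](C[C@@H]2C[C@H]12)C#N)=O)N)[CH2:1]C)=O`

I start at C5, where the ring carries its load. An ethyl group hangs from it through C1. Beside that sits C2, which holds an amino group and a carbonyl. The carbonyl leads to an amide nitrogen in a pyrrolidine ring fused to a cyclopropane, and that ring bears a nitrile. Across the ring, N7 holds a phenylsulfonyl group, with its sulfur bonded to a benzene ring. I draw the whole thing.

`c1c(cccc1)S(=O)([N:7]1[CH2:3][CH2:4][C:5]([CH2:6][CH2:8]1)([C@@H:2](C(N1[C@@H](C[C@@H]2C[C@H]12)C#N)=O)N)[CH2:1]C)=O`

No bond forms or breaks: this is a piperidine ring leaving its chair. I trace the moving atoms: C5-C4, C4-C3, C3-N7, N7-C8, C8-C6 and C6-C5. C4 and C6 flank C5, while C3 and C8 flank N7. A neural network potential named OrbMol v2 produced structures and energies. Now I list my questions. How do the two groups on C5 stand? What shape does the ring reach? How far does its pucker go? Does N7 change its geometry along the way? What does the step cost?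

I take them in turn. In the chair, C1 on C5 is axial and C2 on C5 is equatorial. The path starts from this chair, which need not be the lower one. From the chair the ring moves to a twist-boat. The ring's puckering amplitude goes from 0.53 Å in the chair to 0.55 Å in the transition state and to 0.78 Å in the twist-boat. In the chair the sum of the three bond angles at N7 is about 355°, at the saddle point 354°, in the twist-boat about 355°. That settles the shape, and I turn to the energies.

The measure is gas-phase electronic energy, from the first minimum. I write down a barrier of 11.5 kcal/mol. One starting conformer stands behind the barrier. Counted from the start, the final form is 5.2 kcal/mol higher. The potential was trained to match ωB97M-V/def2-TZVPD. Beside the barrier I pencil in 6.3 kcal/mol for the reverse step. The inverted chair lies beyond this step and was not computed.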